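In `[H]/N=C(/N)[C:7](=[O:5])/[N:8]=[N:9]/[H]` the carbonyl carbon C7 carries three things: the oxygen O5, the diazene nitrogen N8 and an amidine carbon that bears an amino group and an imine group. N8 is doubly bonded to N9, and N9 holds a hydrogen. The amidine group stands next to the reacting atoms and is drawn unchanged on both sides.

What must happen to reach `[H]/N=C(/N)[c:7]1[o:5][nH:9][n:8]1`? O5 and N9 are the two ends of the chain O5, C7, N8, N9, and the product joins them. N9-O5 forms, and it is the one new bond of the step; nothing is broken. The product is drawn as a ring made of O5, C7, N8 and N9, with the hydrogen still on N9 and the amidine group still on C7.

What does the saddle point look like? The reacting atoms there form a ring of four atoms, the same O5, C7, N8 and N9. The saddle point and the minima on both sides of it were optimised at B3LYP-D3(BJ)/def2-SVP in the gas phase; every other level enters as a single point on those structures.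

How high is the climb to this ring closure, and what does each level make of it? A convention is needed beforehand: energies are given in electronic energy at B3LYP-D3(BJ)/def2-SVP in the gas phase, unless something else is named, and a barrier is counted from the minimum at the reactant end of the path.

With that settled, the barrier in electronic energy above the minimum at the reactant end of the path in the gas phase, always with the saddle point and the minima on both sides as optimised at B3LYP-D3(BJ)/def2-SVP, comes to 56.0 kcal/mol at B3LYP-D3(BJ)/def2-SVP, 55.6 kcal/mol at B3LYP/def2-SVP and 60.7 kcal/mol at M06-2X/def2-TZVP.

What lies at the other end of the path? At the level of the geometries the calculation finds a 38.4 kcal/mol reaction energy in electronic energy between the minima at the two ends of the path at B3LYP-D3(BJ)/def2-SVP in the gas phase. The single point with the same basis set yields a 37.7 kcal/mol reaction energy in electronic energy between the minima at the two ends of the path at B3LYP/def2-SVP//B3LYP-D3(BJ)/def2-SVP in the gas phase. The third level has a 34.9 kcal/mol reaction energy in electronic energy between the minima at the two ends of the path at M06-2X/def2-TZVP//B3LYP-D3(BJ)/def2-SVP in the gas phase.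

By how much does each of the other two levels differ in the barrier from the level of the geometries? Taking them in the same order, in electronic energy in the gas phase, the change from B3LYP-D3(BJ)/def2-SVP to B3LYP/def2-SVP//B3LYP-D3(BJ)/def2-SVP moves the barrier, counted from the minimum at the reactant end of the path, by 0.4 kcal/mol, which counts as about the same.

As for the third level, in electronic energy in the gas phase, the change from B3LYP-D3(BJ)/def2-SVP to M06-2X/def2-TZVP//B3LYP-D3(BJ)/def2-SVP raises the barrier, counted from the minimum at the reactant end of the path, by 4.6 kcal/mol.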